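Notes to self on one cycloaddition fork. Start with the azide, `C[N:9]=[N+:6]=[N-:5]`: N9 carries the methyl group, N6 sits in the middle of the chain, and N5 is the end with nothing on it. The partner is the enone `CCC(=O)/[CH:8]=[CH:7]\C`. Its double bond is C7-C8. C7 bears a methyl group and a hydrogen. C8 bears a hydrogen and the propanoyl group, whose carbonyl carbon is bonded straight to C8. Each alkene carbon has one substituent, and the two ends of the azide differ: one nitrogen has the methyl group, the other has none.

Both ends of the chain have to land on the double bond, and there are two ways to do that. One way is `C[N:9]=[N+:6]=[N-:5].CCC(=O)/[CH:8]=[CH:7]\C>>CCC(=O)[C@@H:8]1[N:5]=[N:6][N:9](C)[C@@H:7]1C`. Here N9-C7 forms and N5-C8 forms, and the propanoyl-bearing carbon ends up on the terminal nitrogen. The other way is `C[N:9]=[N+:6]=[N-:5].CCC(=O)/[CH:8]=[CH:7]\C>>CCC(=O)[C@H:8]1[N:9](C)[N:6]=[N:5][C@H:7]1C`. Here N9-C8 forms and N5-C7 forms, and the propanoyl-bearing carbon ends up on the substituted nitrogen. Each path closes a ring of five atoms: N9, N6, N5 and the two alkene carbons. On either path, C7-C8 drops to a single bond and N9-N6 drops to a single bond.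

The forecaster reasoned that the main interaction would be between the filled orbital of the azide and the empty orbital of the enone. It mistakenly reasoned that the filled orbital would have its largest coefficient on N5, whereas in an azide that lies on the substituted nitrogen, here N9. The forecaster reasoned that the empty orbital would have its largest coefficient on C7, the carbon remote from the carbonyl. The forecaster expected that the path pairing N5 with C7 and N9 with C8 would have the lower barrier. The forecaster judged that the reverse pairing would sit above that path by a stated gap.

Energies are given in electronic energy at ωB97M-V/def2-TZVP//B3LYP-D3(BJ)/def2-SVP in the gas phase, unless something else is named, and a barrier is counted from the separated molecules. Now the two barriers. The blind forecast that the propanoyl-bearing carbon at substituted nitrogen path would have the lower barrier does not hold: the barrier in electronic energy above the separated molecules at ωB97M-V/def2-TZVP//B3LYP-D3(BJ)/def2-SVP in the gas phase on the propanoyl-bearing carbon at terminal nitrogen path, 15.9 kcal/mol, is lower than that on the propanoyl-bearing carbon at substituted nitrogen path, 19.1 kcal/mol. The blind forecast of 3.0 kcal/mol for the gap by which the propanoyl-bearing carbon at substituted nitrogen path would lie below the other, both barriers taken in electronic energy above the separated molecules at ωB97M-V/def2-TZVP//B3LYP-D3(BJ)/def2-SVP in the gas phase, came out 6.2 kcal/mol too large. The propanoyl-bearing carbon at terminal nitrogen path is favoured over the propanoyl-bearing carbon at substituted nitrogen path, of the paths computed. The barrier in electronic energy above the separated molecules at ωB97M-V/def2-TZVP//B3LYP-D3(BJ)/def2-SVP in the gas phase of the propanoyl-bearing carbon at terminal nitrogen path lies 3.2 kcal/mol below that of the propanoyl-bearing carbon at substituted nitrogen path.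

Next, what the two saddle points look like. The charges are IAO charges and the bond orders are of Wiberg's kind, in the IAO basis, at B3LYP-D3(BJ)/def2-SVP. At both transition states the reacting atoms form a ring of five atoms, and the carbonyl group on C8 is s-cis, its oxygen on the same side of its bond to C8 as the double bond.

Take the path with N5 on C8. N5-C8 at the transition state of the propanoyl-bearing carbon at terminal nitrogen path, 2.23 Å, is longer than N9-C7, 2.07 Å. Now the path with N5 on C7. N5-C7 at the transition state of the propanoyl-bearing carbon at substituted nitrogen path, 2.00 Å, is shorter than N9-C8, 2.19 Å.

Then the charges on the alkene carbons. Back at the saddle point with N5 on C8, these carbons carry a charge of -0.23 e on C8 at the transition state of the propanoyl-bearing carbon at terminal nitrogen path and a charge of -0.04 e on C7. The other saddle point has a charge of -0.18 e on C8 at the transition state of the propanoyl-bearing carbon at substituted nitrogen path and a charge of -0.08 e on C7. On the nitrogens, the two paths are about the same in the charge on N9 and the charge on N5, all at the transition state. As for position along the reaction coordinate, the transition state is early in both paths.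

The products next. The reaction energy in electronic energy between the separate, relaxed molecules of the two sides at ωB97M-V/def2-TZVP//B3LYP-D3(BJ)/def2-SVP in the gas phase on the propanoyl-bearing carbon at substituted nitrogen path, -30.3 kcal/mol, and that on the propanoyl-bearing carbon at terminal nitrogen path, -31.0 kcal/mol, are about the same. Last check on the two barriers: the barrier in electronic energy above the separated molecules at B3LYP-D3(BJ)/def2-SVP in the gas phase on the propanoyl-bearing carbon at substituted nitrogen path, 13.9 kcal/mol, is higher than that on the propanoyl-bearing carbon at terminal nitrogen path, 10.3 kcal/mol.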